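Start with what sits on the reacting atoms in `CO[c:6]1o[cH:3][cH:7][cH:2]1.Fc1ccc(C[CH:9]=[O:8])cc1>>CO[C@:6]12O[C@H:3]([CH:7]=[CH:2]1)[O:8][C@H:9]2Cc1ccc(F)cc1`. C6 of the furan carries the methoxy group and the ring oxygen. C3 stands on the other side of that oxygen and carries a hydrogen. In the aldehyde, C9 bears a hydrogen, the carbonyl oxygen O8 and a methylene group leading to the fluorinated benzene ring. C6-C9 and C3-O8 are the new bonds. C2-C7 rises to a double bond, while C6-C2, C7-C3 and C9-O8 each drop to a single bond. The furan oxygen ends up as a bridge between C6 and C3, and C3 now holds two oxygens.

The step drawn here, read from left to right, is a hetero-Diels-Alder reaction of a diene with a heterodienophile.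

The forecaster reasoned that the methoxy group should make the furan rich in electrons and that the aldehyde carbonyl should be the poor partner. It reasoned that joining C9 to the methoxy-bearing C6 would cost some barrier height. The forecaster thought aldehydes should be weak partners and expected the furan to pay for giving up its ring delocalisation. The forecaster concluded that the saddle point should lie above the separated molecules. It reasoned that two new sigma bonds would replace the carbon-oxygen pi bond and the delocalisation of the furan. It expected the bicyclic frame to cost energy and the acetal-type centres at C3 and C6 to return some. The forecaster concluded that the step should run downhill.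

Now for the energies. Unless something else is named, barriers are counted from the separated molecules and given in electronic energy, in the gas phase, at ωB97M-V/def2-TZVP//B3LYP-D3(BJ)/def2-SVP. The transition state computed for this step is the exo one. The calculation arrives at a barrier of 27.0 kcal/mol at ωB97M-V/def2-TZVP//B3LYP-D3(BJ)/def2-SVP in the gas phase, in electronic energy, above the separated molecules. The blind forecast of 26.0 kcal/mol for the barrier in electronic energy above the separated molecules at ωB97M-V/def2-TZVP//B3LYP-D3(BJ)/def2-SVP in the gas phase was 1.0 kcal/mol too low, which counts as a hit.

That figure is bare electronic energy. Zero-point energy is the vibrational energy that a molecule keeps even at absolute zero. Counting it brings a barrier of 28.4 kcal/mol at ωB97M-V/def2-TZVP//B3LYP-D3(BJ)/def2-SVP in the gas phase, in electronic energy with zero-point energy, above the separated molecules. Enthalpy comes next, with a barrier of 27.7 kcal/mol at ωB97M-V/def2-TZVP//B3LYP-D3(BJ)/def2-SVP in the gas phase, in enthalpy, above the separated molecules. The free energy stands at a barrier of 41.1 kcal/mol at ωB97M-V/def2-TZVP//B3LYP-D3(BJ)/def2-SVP in the gas phase, in free energy (harmonic, 1 atm), above the separated molecules. Giving the low modes their own treatment leads to a barrier of 42.3 kcal/mol at ωB97M-V/def2-TZVP//B3LYP-D3(BJ)/def2-SVP in the gas phase, in free energy (low modes after Grimme, 1 atm), above the separated molecules. A change of standard state brings a barrier of 39.2 kcal/mol at ωB97M-V/def2-TZVP//B3LYP-D3(BJ)/def2-SVP in the gas phase, in free energy (harmonic, 1 M), above the separated molecules. With both changes in place, the climb comes out as a barrier of 40.4 kcal/mol at ωB97M-V/def2-TZVP//B3LYP-D3(BJ)/def2-SVP in the gas phase, in free energy (low modes after Grimme, 1 M), above the separated molecules.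

The structures can also be kept while the method changes: one set of structures, the saddle point and the minima on both sides as optimised at B3LYP-D3(BJ)/def2-SVP, gives a barrier in electronic energy above the separated molecules in the gas phase of 24.3 kcal/mol at B3LYP-D3(BJ)/def2-SVP, 23.1 kcal/mol at B3LYP-D3(BJ)/6-31G(d), 28.5 kcal/mol at ωB97X-D/6-311+G(d,p), 30.7 kcal/mol at ωB97X-D/def2-TZVP and 27.0 kcal/mol at ωB97M-V/def2-TZVP. Taken against the geometry's own level, in electronic energy in the gas phase, the change from B3LYP-D3(BJ)/def2-SVP to B3LYP-D3(BJ)/6-31G(d)//B3LYP-D3(BJ)/def2-SVP lowers the barrier, counted from the separated molecules, by 1.2 kcal/mol. On the same footing, in electronic energy in the gas phase, the change from B3LYP-D3(BJ)/def2-SVP to ωB97X-D/6-311+G(d,p)//B3LYP-D3(BJ)/def2-SVP raises the barrier, counted from the separated molecules, by 4.2 kcal/mol. Likewise, in electronic energy in the gas phase, the change from B3LYP-D3(BJ)/def2-SVP to ωB97X-D/def2-TZVP//B3LYP-D3(BJ)/def2-SVP raises the barrier, counted from the separated molecules, by 6.4 kcal/mol.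

That leaves the bicyclic product. The path ends with a 10.6 kcal/mol reaction energy at B3LYP-D3(BJ)/def2-SVP in the gas phase, in electronic energy, between the minima at the two ends of the path. The same path shows a 4.4 kcal/mol reaction energy at ωB97M-V/def2-TZVP//B3LYP-D3(BJ)/def2-SVP in the gas phase, in electronic energy, between the minima at the two ends of the path. The free molecules yield a -2.7 kcal/mol reaction energy at ωB97M-V/def2-TZVP//B3LYP-D3(BJ)/def2-SVP in the gas phase, in electronic energy, between the separate, relaxed molecules of the two sides. The blind forecast of -7.0 kcal/mol for the reaction energy in electronic energy between the separate, relaxed molecules of the two sides at ωB97M-V/def2-TZVP//B3LYP-D3(BJ)/def2-SVP in the gas phase was 4.3 kcal/mol too low.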